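Reading the groups off the drawing, `C[c:1]1o[c:4](C)[c:3](C)[c:5]1N>>C[C@@:1]12O[C@:4]1(C)[C:3](C)=[C:5]2N`: methyl groups sit on C1, C3 and C4, and the amino group sits on C5. Steps of two public data sets, computed anew, with the same pattern of forming, breaking and order-changing bonds between the same elements make up its class. The reactant, `C[c:4]1o[c:1](C)[c:5](N)[c:3]1C`, is a furan with every ring carbon substituted: its five-membered ring holds one oxygen and four carbons, and no ring carbon carries a hydrogen. Going round the ring from the oxygen, the atoms run C1, C5, C3, C4 and back to the oxygen. C1 and C4 are the two carbons bonded to the oxygen, each with its methyl group. C5, with the amino group, is the neighbour of C1, and C3, with its methyl group, is the neighbour of C4. In a drawing with localised bonds, the double bonds are C1-C5 and C4-C3, and C5-C3 is the single bond joining them. This step is an isomerisation: nothing enters or leaves. One bond forms, C1-C4, between two carbons that are unbonded in the reactant. C1-C5 drops to a single bond, C4-C3 drops to a single bond, and C5-C3 rises to a double bond. The oxygen keeps its bonds to C1 and C4. The product, `C[C:3]1=[C:5](N)[C@:1]2(C)O[C@:4]12C`, has a new three-membered ring of the oxygen, C1 and C4, and a new four-membered ring of C1, C5, C3 and C4, the two rings sharing C1-C4. C1 and C4 each now bear a methyl group, the oxygen, one another and one further ring carbon, and both are drawn as stereocentres; the new double bond carries the amino group on C5 and the methyl group on C3. The geometries come from B3LYP-D3(BJ)/def2-SVP; the barriers, electronic energies in the gas phase, count from the minimum at the reactant end of the path. From M06-2X/def2-TZVP to ωB97M-V/def2-TZVP this step's barrier goes from 97.8 kcal/mol to 96.5 kcal/mol: by -1.3 kcal/mol. The 59 steps of its class computed alike show -1.2 kcal/mol in the median for that change, eight of ten between -2.1 kcal/mol and -0.6 kcal/mol: this step lies inside that span. Add the class's median to a barrier at M06-2X/def2-TZVP: in eight of ten or more of these steps the sum lay within 0.9 kcal/mol of the barrier at ωB97M-V/def2-TZVP; on a next step of the class allow for as much. This step's own sum, 96.6 kcal/mol, misses its barrier at ωB97M-V/def2-TZVP by 0.1 kcal/mol: within the allowance; taken as it is, the barrier at M06-2X/def2-TZVP misses that at ωB97M-V/def2-TZVP by 1.3 kcal/mol; this step is itself among the 59 steps counted.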